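`CC[C:6](C)=[N+:1]=[N-:5].O=C[CH:4]=[CH2:7]`

Student: When this diazo compound meets the enal, what actually happens to the bonds on the way to the ring, and where is the top of the hill?

Start with the bonds. C6-C7 forms and N5-C4 forms; these are the only two new bonds, and nothing is broken outright. The whole change, with labels on the reacting atoms, is `CC[C:6](C)=[N+:1]=[N-:5].O=C[CH:4]=[CH2:7]>>CC[C@@:6]1(C)[N:1]=[N:5][C@@H:4](C=O)[CH2:7]1`. In the diazo partner `CC[C:6](C)=[N+:1]=[N-:5]`, C6 carries an ethyl and a methyl group and is double-bonded to N1, which bears the formal positive charge; N5 is the terminal nitrogen with the formal negative charge. In the other partner `O=C[CH:4]=[CH2:7]`, C7 is the methylene end of the alkene and C4 is the carbon that carries the aldehyde group. In the drawn structures C6-N1 drops to a single bond, and C7-C4 drops to a single bond as well. The product `CC[C@]1(C)C[C@H](C=O)N=N1` is a five-membered ring that holds both nitrogen atoms, still double-bonded to each other as drawn. At the transition state the reacting atoms form a ring of five atoms, and the aldehyde carbonyl group is s-cis to the reacting double bond beside it.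

That leaves several things open, and the drawing alone answers none of them. How many stages does the path have? Where on it does the transition state lie? Do the two new bonds change side by side or one after the other? How high is the barrier?

Two conventions are needed to read what comes. On the bonds, the bond orders are of Wiberg's kind, in the IAO basis. On the energies, what follows is electronic energy at B3LYP-D3(BJ)/def2-SVP in the gas phase wherever nothing else is named, with each barrier counted from the complex of the two partners.

Now walk along the path from the reactant end. Look at the two gaps that have to close, carbon to carbon and nitrogen to carbon, and at where the energy stands: 1% into the stretch of the path in which the bonds change, the electronic energy at B3LYP-D3(BJ)/def2-SVP in the gas phase stands at 1.8 kcal/mol above the complex of the two partners; C6-C7 is 2.59 Å long (bond order 0.11), N5-C4 is 2.77 Å long (0.05).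

Where does the summit come? According to the calculation, the transition state comes at 30% of the stretch of the path in which the bonds change, and judged by how far the bond changes have come, the transition state is early. As for the number of stages, the path runs in one stage.

The height of that summit is the next thing to ask about. The computed path has a barrier in electronic energy above the complex of the two partners at B3LYP-D3(BJ)/def2-SVP in the gas phase that comes to 5.6 kcal/mol. Energies recomputed on the same geometries yield a barrier in electronic energy above the complex of the two partners at ωB97M-V/def2-TZVP//B3LYP-D3(BJ)/def2-SVP in the gas phase that comes to 6.9 kcal/mol.

Past the summit, keep your eye on the same two gaps and compare their lengths and bond orders for yourself: 75% into the stretch of the path in which the bonds change, the electronic energy at B3LYP-D3(BJ)/def2-SVP in the gas phase stands at 13.5 kcal/mol below the complex of the two partners; C6-C7 is 1.60 Å long (bond order 0.91), N5-C4 is 2.03 Å long (0.59).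

Your remaining question was about the sequence of the two new bonds. For each bond there is a marker of progress: C6-C7 is half changed at 38% of the stretch of the path in which the bonds change, while N5-C4 is half changed at 64% of that stretch. Followed from one end to the other, along the path N5-C4 lags behind C6-C7.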